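`C[C:9]1=[C:5](C)[CH2:7][N:6]=[N:3][CH2:4]1`

Question: what has to be made and broken at C7-N6, C4-N3, N3-N6, C7-C5, C9-C4 and C5-C9 in `C[C:9]1=[C:5](C)[CH2:7][N:6]=[N:3][CH2:4]1>>C[C:9]([C:5](C)=[CH2:7])=[CH2:4].[N:6]#[N:3]`?

The step drawn here, read from left to right, is a retro-Diels-Alder loss of dinitrogen from a 3,6-dihydropyridazine to a diene.

Answer: C7-N6 and C4-N3 break, and no two atoms that are unbonded on the left become bonded on the right. The reactant `C[C:9]1=[C:5](C)[CH2:7][N:6]=[N:3][CH2:4]1` is a six-membered ring of four carbons and two nitrogens. In ring order, C4 is bonded to N3, N3 to N6, N6 to C7, C7 to C5, C5 to C9, and C9 back to C4. N3-N6 and C5-C9 are its two double bonds. C7 and C4 are methylene carbons, each bearing two hydrogens, and C5 and C9 each bear a methyl group. The right side holds two molecules. N3 and N6 make up dinitrogen, `[N:6]#[N:3]`, in which N3-N6 is a triple bond. C7, C5, C9 and C4 make up the open-chain diene `[CH2:4]=[C:9](C)[C:5](=[CH2:7])C`. C7-C5 rises to a double bond, C9-C4 rises to a double bond, and C5-C9 drops to a single bond.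

Reaction energies are differences between the separate, relaxed molecules of the two sides; one set of geometries, optimised at B3LYP-D3(BJ)/def2-SVP, serves both levels; all energies are electronic energies in the gas phase. From M06-2X/def2-TZVP to ωB97M-V/def2-TZVP this step's reaction energy goes from -37.2 kcal/mol to -36.0 kcal/mol; that is a shift of +1.2 kcal/mol. Over 345 counted steps of this class, the same change of level shifts the reaction energy by +1.1 kcal/mol in the median, by +0.6 kcal/mol to +1.8 kcal/mol in eight of ten; this step, one of those counted, lies inside that span. On a further step of the class, the reaction energy at ωB97M-V/def2-TZVP is estimated as the one at M06-2X/def2-TZVP plus 1.1 kcal/mol; 0.7 kcal/mol is the margin (how far that span reaches from its median); the margin is on the shift between the two levels alone, not on how accurate either level is. This step by the rule: -37.2 kcal/mol plus 1.1 kcal/mol comes to -36.1 kcal/mol, where ωB97M-V/def2-TZVP gives -36.0 kcal/mol; the difference, 0.1 kcal/mol, is inside the margin.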